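`[CH:4]#[N+:6][O-:9].CC[C:3](C)=[CH2:1]>>CC[C@@:3]1(C)[O:9][N:6]=[CH:4][CH2:1]1`

`Cl[C:4]#[N+:6][O-:9].CC[C:3](C)=[CH2:1]>>CC[C@:3]1(C)[O:9][N:6]=[C:4](Cl)[CH2:1]1`

Read from left to right, both reactions drawn here are of one class: each is a 1,3-dipolar cycloaddition of a nitrile oxide to an alkene.

Same in both: the alkene, a terminal one, where C1 is a methylene end double-bonded to C3 and C3 carries a methyl and an ethyl group. Same too is the nitrile oxide core: C4 triple-bonded to N6, N6 formally positive, and O9 on N6 formally negative. Two bonds form in each reaction, C4-C1 and O9-C3. Nothing breaks outright as drawn: C1-C3 drops to a single bond, and C4-N6 drops to a double bond. The one changed group sits on C4, directly on a reacting atom that gains a bond: a hydrogen in the hydrogen member, a chlorine in the chloro member. Each product is an isoxazoline, a ring of five atoms running O9, N6, C4, C1, C3, with the double bond between N6 and C4. C3 keeps its methyl and ethyl groups, and C4 keeps its hydrogen or chlorine.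

The level and the medium stay the same throughout: B3LYP-D3(BJ)/def2-SVP, in the gas phase; for either member a barrier is the height above the separated molecules; which barrier is the lower is said only for gaps over 1.0 kcal/mol; each structure is optimised at B3LYP-D3(BJ)/def2-SVP, and the harmonic frequencies are computed on it at the same level; for the free energies every molecule counts as an ideal gas at 1 atm and 298.15 K; the free energy, unlike the electronic energy, counts that two separate molecules give up free motion to reach one saddle point.

In electronic energy the calculation gives 9.5 kcal/mol for the hydrogen member and 3.5 kcal/mol for the chloro member: the two lie 6.0 kcal/mol apart, and the chloro member has the lower barrier.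

The hydrogen member comes to a barrier of 21.1 kcal/mol in free energy, the chloro member to one of 16.8 kcal/mol; the gap is 4.3 kcal/mol, and the lower barrier is the chloro member's.

With the change of the kind of energy the hydrogen member's barrier moves by +11.6 kcal/mol and the chloro member's by +13.3 kcal/mol; the chloro member's barrier less the hydrogen member's makes a gap of -6.0 kcal/mol before the change and of -4.3 kcal/mol after, a move of 1.7 kcal/mol.

Across 781 counted pairs of 884 reactions in this class, barriers move by 13.0 kcal/mol in the median, gaps by 0.4 kcal/mol, each taken without its sign; in eight of ten pairs the gap moves by 0.8 kcal/mol at most; of the 445 pairs whose gap is called in electronic energy, the order in free energy is the same in 367, the reverse in none and too close to call in 78; the count takes in this pair too.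

If a further pair of this class is in question, the gap in electronic energy stands for the gap in free energy, give or take 0.8 kcal/mol in eight cases of ten; a barrier by itself moves by 13.0 kcal/mol in the median, at least twice as far as a gap (0.4 kcal/mol); the 0.8 kcal/mol comes from the spread of the gaps' moves and says nothing of the error of the harmonic treatment.

The gap of this pair moves by 1.7 kcal/mol, which lies beyond the 0.8 kcal/mol that covers eight cases of ten; and the order stands: the lower barrier is the chloro member's in electronic energy and in free energy.

How often such an estimate holds was counted on some computed cases of the class; for further cases it may hold less often.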